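One bond has to be made and one broken in `COC(OC)[C:4]1=[CH:6][C@@H:1]([B:9]2OCCO2)[CH:3]=[CH:7]1>>COC(OC)[C:4]1=[CH:7][C@H:3]([B:9]2OCCO2)[CH:1]=[CH:6]1`: B9-C3 forms and B9-C1 breaks. As drawn, from left to right, this step is a [1,5]-sigmatropic shift of a boryl group around a cyclopentadiene ring. The two sides of this step are mirror images of one molecule, which a drawing without stereo marks does not show: the step is degenerate. The reactant is built on a five-membered carbon ring, which runs C1, C3, C7, C4, C6 and closes back onto C1. C1 is the saturated ring member: it carries one hydrogen and the boron atom B9, and it has C3 and C6 as its ring neighbours. The other two bonds of B9 go to two oxygen atoms, which a two-carbon chain links, and boron, oxygens and chain make up a second five-membered ring. C3, the atom that receives B9, is an alkene carbon carrying one hydrogen, and it lies directly next to C1 in the ring. C7 and C6 each carry one hydrogen as well. C4 carries no hydrogen; its substituent is a dimethoxymethyl group, a carbon with one hydrogen and two methoxy groups. In the ring, C3-C7 and C4-C6 each drop to a single bond, while C1-C6 and C7-C4 each rise to a double bond. In the product, C3 is the saturated ring member, bearing its hydrogen and the boron ring, and C1 is an alkene carbon with one hydrogen. Counted from the reactant at its lowest located minimum: electronic energies, gas phase, geometries from B3LYP-D3(BJ)/def2-SVP throughout. This step's barrier reads 12.2 kcal/mol at M06-2X/def2-TZVP and 13.5 kcal/mol at ωB97M-V/def2-TZVP, a move by +1.3 kcal/mol. The moves of 92 steps computed alike in its class have the median +0.9 kcal/mol; the middle eight tenths reach from +0.1 kcal/mol to +1.4 kcal/mol: this step lies inside that span. The ωB97M-V/def2-TZVP barrier of a next step computed alike is estimated from its M06-2X/def2-TZVP barrier by adding the class's median, and 0.8 kcal/mol is the allowance: in eight of ten cases or more a counted step stayed within the allowance. By themselves this step's two barriers differ by 1.3 kcal/mol; adding the median gives 13.1 kcal/mol and leaves 0.4 kcal/mol: within the allowance. None of the 92 steps counted is this step.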